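Question: for the fragmentation `C[C:1]1([CH:4]=O)C[CH:8]1[C:3]#N>>C[C:1]1=[CH:8]C1.N#[C:3][CH:4]=O`, how high is the barrier, how long are the changing bonds at the saddle point, and where on the path does that saddle point lie?

On seeing the structures, the forecaster thought of a four-centre exchange in which two neighbouring substituents leave while joining each other. The drawn structures show what that means. In `C[C:1]1([CH:4]=O)C[CH:8]1[C:3]#N` the formyl carbon C4 is attached to the ring carbon C1, which also bears the methyl group, and the cyano carbon C3 is attached to the adjacent ring carbon C8. C1-C4 breaks, C8-C3 breaks, and C4-C3 forms as a new bond, which gives `N#CC=O`. C1-C8 rises to a double bond, and the three-membered ring is kept in `CC1=CC1`.

The forecaster reasoned that a ring of four reacting atoms would align its orbitals poorly, so it expected a barrier above those of six-centre processes. It reasoned further that the product ring with its double bond would be costly to make, so the step should be strongly endothermic. The linear cyano group was mistakenly thought to be unable to bend toward its new partner, though a nitrile can bend as its carbon forms a new bond. The formyl carbon would have to swing toward C3 while its own bond to C1 was loosening, in the forecaster's view. The two breaking bonds were thought to be ordinary single bonds that the ring would do nothing much to weaken. From the endothermic character, and from the distance at which C4 and C3 start, the forecaster concluded that the transition state should be product-like. It expected the forming bond to be already fairly short there. It expected the C8-C3 separation to be somewhat longer than the forming bond, since the forecaster thought the cyano group would be leaving the tertiary ring carbon.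

Now the calculation, beginning with the geometry. The reacting atoms C1, C4, C3 and C8 form a ring of four atoms at the saddle point, and the optimised structure there has a single imaginary frequency of 709i cm-1. The new bond is taken up at its start: the saddle point shows a C4-C3 distance of 1.66 Å at the transition state. On this distance, the forecast of 1.98 Å for C4-C3 was 0.32 Å too long. For scale, the finished bond has a C4-C3 distance of 1.47 Å at the product end of the path.

The cyano group's old attachment begins with a C8-C3 distance of 1.44 Å at the reactant end of the path. The saddle-point geometry has a C8-C3 distance of 2.11 Å at the transition state. The forecast of 2.15 Å for C8-C3 was 0.04 Å too long, which counts as a hit.

The formyl group's old attachment completes the geometry, with a C1-C4 distance of 1.50 Å at the reactant end of the path and then a C1-C4 distance of 1.68 Å at the transition state. Side by side, C1-C4 at the transition state, 1.68 Å, is shorter than C8-C3, 2.11 Å.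

How much of each change has been made at this point? A convention comes before the answer: by bond order is meant the Wiberg bond order in the IAO basis, by charge the IAO charge, at B3LYP-D3(BJ)/def2-SVP. For the new bond, C4-C3 has made 73% of its change in bond order at the transition state. For the cyano group's departure, C8-C3 has made 76% of its change in bond order, whereas C1-C4 has made 30% of its change in bond order. Over the whole set, the three forming and breaking bonds have made 60% of their change in bond order on average. The ring bond between the two carbons that are left has a bond order of 1.15 for C1-C8. Regarding the course of the path, along the path the bonds change in one stage, and along the path C1-C4 lags behind C8-C3. As to the location of the saddle point, the blind forecast that the transition state would be late holds: the saddle point is late.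

The energies remain, and they need their convention as well: what follows is electronic energy at ωB97M-V/def2-TZVP on geometries from B3LYP-D3(BJ)/def2-SVP in the gas phase wherever nothing else is named, with each barrier counted from the minimum at the reactant end of the path. Between its two ends the path has a reaction energy of 57.1 kcal/mol in electronic energy between the minima at the two ends of the path at ωB97M-V/def2-TZVP//B3LYP-D3(BJ)/def2-SVP in the gas phase. The calculation finds a barrier in electronic energy above the minimum at the reactant end of the path at ωB97M-V/def2-TZVP//B3LYP-D3(BJ)/def2-SVP in the gas phase that comes to 99.8 kcal/mol. Against that figure, the blind forecast of 70.0 kcal/mol for the barrier in electronic energy above the minimum at the reactant end of the path at ωB97M-V/def2-TZVP//B3LYP-D3(BJ)/def2-SVP in the gas phase was 29.8 kcal/mol too low.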